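`C[C:3](C)=[S+:1][O-:2].FC(F)(F)c1ccc([C:5]#[CH:6])cc1`

The ring of atoms in which the bonds change holds five members at the saddle point: C3, S1, O2, C5 and C6, drawn from the two molecules of this reaction: `C[C:3](C)=[S+:1][O-:2].FC(F)(F)c1ccc([C:5]#[CH:6])cc1>>C[C:3]1(C)[S:1][O:2][C:5](c2ccc(C(F)(F)F)cc2)=[CH:6]1`. The step drawn here, read from left to right, is a 1,3-dipolar cycloaddition of a sulfine (a thiocarbonyl oxide) to an alkyne.

What does each molecule bring to that ring? The sulfine `C[C:3](C)=[S+:1][O-:2]` brings a chain of three atoms. C3 is double-bonded to S1, and S1 is singly bonded to O2; S1 carries a formal positive charge and O2 a formal negative charge. The alkyne `[CH:6]#[C:5]c1ccc(C(F)(F)F)cc1` brings two atoms, C5 and C6, joined by a triple bond.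

What sits on those atoms? C3 bears two methyl groups. S1 and O2 bear nothing outside the chain. C6 is the terminal carbon of the alkyne and bears one hydrogen. C5 bears an aryl ring, and that ring carries a trifluoromethyl group para to C5.

Which new bonds join the two molecules? Two bonds form. C3-C6 forms between the carbon with the two methyl groups and the carbon with the hydrogen. O2-C5 forms between the oxygen and the carbon with the aryl ring.

What happens to the bonds already there? None of them breaks as drawn. C3-S1 drops to a single bond. C6-C5 drops to a double bond. S1-O2 is drawn as a single bond on both sides of the arrow. The formal charges on S1 and O2 are absent from the product as drawn.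

What stands at the end of the step? The product `C[C:3]1(C)[CH:6]=[C:5](c2ccc(C(F)(F)F)cc2)[O:2][S:1]1` is a ring in which C3 is linked to S1, S1 to O2, O2 to C5, C5 to C6, and C6 back to C3. C3 has four single bonds, to the two methyl carbons, to S1 and to C6. The double bond between C6 and C5 lies in the ring, with the hydrogen on C6 and the aryl ring on C5.

Counted from the complex of the two partners, the energies are electronic, at B3LYP-D3(BJ)/def2-SVP in the gas phase; how far a bond has come is measured by the share made of its change in Wiberg bond order from end to end of the path. 21.5 kcal/mol up to the saddle point, -51.3 kcal/mol from end to end of the path. At the saddle point C3-C6 measures 2.06 Å (bond order 0.42) and O2-C5 measures 2.47 Å (bond order 0.18).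

30%: so far, on the mean, the two forming bonds have come at the saddle point; over 405 steps of the class, computed alike, the median is 30%, and the middle eight tenths run from 28% to 31%: this step lies at that median. Halved at the median of their reaction energies, -57.5 kcal/mol, these steps show a median of 29% at the saddle points of the more downhill half and of 30% in the other half: within a point of each other: in this class the two halves do not part; this step is of the less downhill half. Its class beside two others computed alike, in the order of their median reaction energies; each gives that median and the median of how far the bonds have come at the saddle points: this step's class, 405 steps: -57.5 kcal/mol, 30%; a Wolff rearrangement, 90 steps: -23.2 kcal/mol, 40%; a cheletropic loss of carbon monoxide from a cyclic ketone to a diene, 333 steps: +28.4 kcal/mol, 58%. On a next step of this step's class allow for 2 points to either side of the class's median: eight of ten or more of its steps lie within that. The def2-SVP basis is too small for the bonds of oxidised sulfur. On the same geometries the more reliable ωB97M-V/def2-TZVP gives this step a barrier of 28.9 kcal/mol and a reaction energy of -43.2 kcal/mol. At ωB97M-V/def2-TZVP the median reaction energy for this step's class would be about -50 kcal/mol in place of -57.5 kcal/mol. At ωB97M-V/def2-TZVP the median reaction energy for the Wolff rearrangement would be about -33 kcal/mol in place of -23.2 kcal/mol.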